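`O=[S:8]1(=O)[CH2:4][CH:9]=[CH:3][CH2:2]1`

Two bonds have to break: C4-S8 and C2-S8. No carbon-sulfur bond replaces them, and three carbon-carbon bonds change their order instead. C4-C9 rises to a double bond, C3-C2 rises to a double bond, and C9-C3 drops to a single bond. The drawn ring of `O=[S:8]1(=O)[CH2:4][CH:9]=[CH:3][CH2:2]1` has five members: S8, C4, C9, C3 and C2. Once both bonds to sulfur are gone, that ring has become two separate molecules, `O=S=O` and `C=CC=C`.

Where do the structures of this step come from? The saddle point and the minima on both sides were optimised at B3LYP-D3(BJ)/def2-SVP. Every other level here is a single point on those geometries.

That leaves two questions open for this one saddle point. What does going from the geometry's own level to each of the others do to the barrier? And what are the barriers themselves, level by level?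

The shifts settle the first question. Unless something else is named, an energy here is an electronic energy at B3LYP-D3(BJ)/def2-SVP in the gas phase, and a barrier is counted from the reactant at its lowest located minimum. With the first of the three other levels, in electronic energy in the gas phase, the change from B3LYP-D3(BJ)/def2-SVP to PBE0-D3(BJ)/def2-TZVP//B3LYP-D3(BJ)/def2-SVP raises the barrier, counted from the reactant at its lowest located minimum, by 13.2 kcal/mol. A second single point on the same structures has a shift of its own: in electronic energy in the gas phase, the change from B3LYP-D3(BJ)/def2-SVP to ωB97M-V/def2-TZVP//B3LYP-D3(BJ)/def2-SVP raises the barrier, counted from the reactant at its lowest located minimum, by 14.2 kcal/mol. The third single point carries a basis set of another name, and there in electronic energy in the gas phase, the change from B3LYP-D3(BJ)/def2-SVP to ωB97X-D/6-311+G(d,p)//B3LYP-D3(BJ)/def2-SVP raises the barrier, counted from the reactant at its lowest located minimum, by 10.0 kcal/mol.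

Now the second question, the barriers in the same order. The barrier in electronic energy above the reactant at its lowest located minimum in the gas phase, always with the saddle point and the minima on both sides as optimised at B3LYP-D3(BJ)/def2-SVP, comes to 19.3 kcal/mol at B3LYP-D3(BJ)/def2-SVP, 32.5 kcal/mol at PBE0-D3(BJ)/def2-TZVP, 33.4 kcal/mol at ωB97M-V/def2-TZVP and 29.3 kcal/mol at ωB97X-D/6-311+G(d,p).

One more question remains: what separates the ring from the two molecules it becomes, with the saddle point left aside? The calculation starts from a reaction energy in electronic energy between the separate, relaxed molecules of the two sides at B3LYP-D3(BJ)/def2-SVP in the gas phase that comes to 6.0 kcal/mol. Next stands a reaction energy in electronic energy between the separate, relaxed molecules of the two sides at PBE0-D3(BJ)/def2-TZVP//B3LYP-D3(BJ)/def2-SVP in the gas phase that comes to 24.3 kcal/mol. Then comes a reaction energy in electronic energy between the separate, relaxed molecules of the two sides at ωB97M-V/def2-TZVP//B3LYP-D3(BJ)/def2-SVP in the gas phase that comes to 16.6 kcal/mol. The remaining single point gives a reaction energy in electronic energy between the separate, relaxed molecules of the two sides at ωB97X-D/6-311+G(d,p)//B3LYP-D3(BJ)/def2-SVP in the gas phase that comes to 11.3 kcal/mol.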